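`COc1cccc(/[CH:4]=[CH:2]/[CH2:5][O:3][C:9]#[N:7])c1`

Six atoms carry all the change in this step: C4, C2, C5, O3, C9 and N7, and at the saddle point they form a ring of six atoms. The starting molecule is `COc1cccc(/[CH:4]=[CH:2]/[CH2:5][O:3][C:9]#[N:7])c1`. In it C4 bears the methoxyphenyl ring and is doubly bonded to C2, C2 is joined to the methylene carbon C5, and C5 holds the oxygen O3 of the cyanate group, whose carbon C9 is triply bonded to N7.

What has to happen to reach `COc1cccc([C@@H:4]([CH:2]=[CH2:5])[N:7]=[C:9]=[O:3])c1`? N7-C4 forms and O3-C5 breaks. C2-C4 drops to a single bond and C5-C2 rises to a double bond, so the alkene now ends in a methylene group. Within the three-atom unit, C9-O3 rises to a double bond, while N7-C9 is drawn triple on one side and double on the other. The nitrogen end is now attached to the carbon next to the aryl ring, which has become a stereocentre.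

How high is the saddle point, and on which footing is that counted? Throughout, barriers are counted from the reactant at its lowest located minimum; unless something else is named they are given in electronic energy, in the gas phase, at B3LYP-D3(BJ)/def2-SVP. The saddle point and the minima on both sides were optimised there, and each further level is a single point on those structures.

What does a different basis set do under the same name? The computed answer is that going from B3LYP-D3(BJ)/def2-SVP to B3LYP-D3(BJ)/def2-TZVP//B3LYP-D3(BJ)/def2-SVP, in electronic energy in the gas phase, lowers the barrier, counted from the reactant at its lowest located minimum, by 2.4 kcal/mol.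

What of the second hybrid with its dispersion term? Here going from B3LYP-D3(BJ)/def2-SVP to PBE0-D3(BJ)/def2-SVP//B3LYP-D3(BJ)/def2-SVP, in electronic energy in the gas phase, raises the barrier, counted from the reactant at its lowest located minimum, by 3.9 kcal/mol.

And the range-separated level? In the calculation, going from B3LYP-D3(BJ)/def2-SVP to ωB97X-D/def2-TZVP//B3LYP-D3(BJ)/def2-SVP, in electronic energy in the gas phase, raises the barrier, counted from the reactant at its lowest located minimum, by 4.8 kcal/mol.

Two levels remain that share a name and differ in basis set. For one of them, going from B3LYP-D3(BJ)/def2-SVP to M06-2X/6-31G(d)//B3LYP-D3(BJ)/def2-SVP, in electronic energy in the gas phase, raises the barrier, counted from the reactant at its lowest located minimum, by 9.4 kcal/mol. For its partner, going from B3LYP-D3(BJ)/def2-SVP to M06-2X/6-311+G(d,p)//B3LYP-D3(BJ)/def2-SVP, in electronic energy in the gas phase, raises the barrier, counted from the reactant at its lowest located minimum, by 7.3 kcal/mol.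

Which barriers do these shifts belong to? The geometry's own level yields a barrier of 12.4 kcal/mol in electronic energy above the reactant at its lowest located minimum at B3LYP-D3(BJ)/def2-SVP in the gas phase. The single points, in the order just taken, begin with a barrier of 10.0 kcal/mol in electronic energy above the reactant at its lowest located minimum at B3LYP-D3(BJ)/def2-TZVP//B3LYP-D3(BJ)/def2-SVP in the gas phase. Next stands a barrier of 16.3 kcal/mol in electronic energy above the reactant at its lowest located minimum at PBE0-D3(BJ)/def2-SVP//B3LYP-D3(BJ)/def2-SVP in the gas phase. Then comes a barrier of 17.3 kcal/mol in electronic energy above the reactant at its lowest located minimum at ωB97X-D/def2-TZVP//B3LYP-D3(BJ)/def2-SVP in the gas phase. The remaining pair brings a barrier of 21.8 kcal/mol in electronic energy above the reactant at its lowest located minimum at M06-2X/6-31G(d)//B3LYP-D3(BJ)/def2-SVP in the gas phase and a barrier of 19.7 kcal/mol in electronic energy above the reactant at its lowest located minimum at M06-2X/6-311+G(d,p)//B3LYP-D3(BJ)/def2-SVP in the gas phase.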